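Follow the reaction `C[CH2:5][C@@:3](C)(O)/[CH:4]=[NH+:9]\[NH-:6]>>C[CH2:5][NH:6][NH:9]/[CH:4]=[C:3](\C)O` along its path, and state where its transition state lies and how high its barrier stands.

The bonds change within a ring of five atoms: C5, C3, C4, N9 and N6, closed by the new link between N6 and C5. In the reactant, C3 carries four groups: the ethyl group through C5, a methyl group, a hydroxyl group and C4. C4 is double-bonded to N9, which carries a formal positive charge, and N9 is singly bonded to N6, which carries a formal negative charge. The two charges sit on neighbouring atoms. In the product, neither nitrogen carries a formal charge, the methyl and hydroxyl groups are still on C3, and C5 is attached to N6. So the ethyl group moves from C3 to N6, and C5 takes the terminal methyl group of the ethyl group with it. C4, N9 and N6 each carry one hydrogen atom on both sides of the arrow, so no bond to hydrogen changes.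

C5-N6 forms and C5-C3 breaks. C3-C4 rises to a double bond, and N9-C4 drops to a single bond. N9-N6 is drawn as a single bond on both sides, so the drawings say nothing on it.

Two conventions apply from here on. What follows is electronic energy at B3LYP-D3(BJ)/def2-SVP in the gas phase wherever nothing else is named, with each barrier counted from the minimum at the reactant end of the path. By bond order is meant the Wiberg bond order in the IAO basis, by charge the IAO charge.

In the calculation, the path has a single stage. Where on it does the transition state lie? The transition state lies at 51% of the stretch of the path in which the bonds change, and judged by how far the bond changes have come, the transition state is central.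

C5 is the atom to look at next, with its two bonds to C3 and N6. What lengths and bond orders do C5-N6 and C5-C3 have close to the transition state? 50% into the stretch of the path in which the bonds change, the electronic energy at B3LYP-D3(BJ)/def2-SVP in the gas phase stands at 52.8 kcal/mol above the minimum at the reactant end of the path; C5-N6 is 2.34 Å long (bond order 0.41), C5-C3 is 2.39 Å long (0.37).

How high is the barrier of this step? The calculation gives a barrier in electronic energy above the minimum at the reactant end of the path at B3LYP-D3(BJ)/def2-SVP in the gas phase that comes to 52.8 kcal/mol. Beside it stands a barrier in electronic energy above the minimum at the reactant end of the path at ωB97M-V/def2-TZVP//B3LYP-D3(BJ)/def2-SVP in the gas phase that comes to 58.5 kcal/mol.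

How do C5-N6 and C5-C3 stand past the barrier? 98% into the stretch of the path in which the bonds change, the electronic energy at B3LYP-D3(BJ)/def2-SVP in the gas phase stands at 16.9 kcal/mol above the minimum at the reactant end of the path; C5-N6 is 1.68 Å long (bond order 0.92), C5-C3 is 2.70 Å long (0.03).

The point at 98% of that stretch is not the path's end: its energy stands 27.4 kcal/mol above the minimum at the product end of the path. The step has a reaction energy in electronic energy between the minima at the two ends of the path at B3LYP-D3(BJ)/def2-SVP in the gas phase that comes to -10.5 kcal/mol.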